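The question is how far, and which way, the barrier of this step differs between two calculations on one set of geometries, whether the step goes with its class, and what to allow for on a next step of that class. In `O=[C:1]1O[C:4]1(O)[CH2:5][O:9]O>>O=[C:1](O[C:4](O)=[CH2:5])[O:9]O`, C1 is a carbonyl carbon in a three-membered ring with C4 and the ring oxygen, C4 bears a hydroxyl group and the methylene carbon C5, and C5 bears a hydroperoxide group through O9. In this step, as in every member of its class, a carbon-oxygen bond forms, a carbon-carbon bond breaks, a carbon-oxygen bond breaks and a carbon-carbon single bond becomes a double bond; the members are steps that start from one molecule, all from two public data sets and recomputed here. In the steps of one class the same bonds change and the same ones share an atom; the members have at most 10 non-hydrogen atoms. C1-O9 forms between the carbonyl carbon and the inner oxygen of the hydroperoxide group, and C5-O9 breaks. C4-C1 breaks, which opens the three-membered ring at the bond between its two carbons. C4-C5 rises to a double bond. At the saddle point, C1, C4, C5 and O9 form a ring of four atoms. The product `[CH2:5]=[C:4](O)O[C:1](=O)[O:9]O` is an open chain in which the former ring oxygen bridges C1 and C4. In it, C1 bears the hydroperoxide group through O9 beside its carbonyl oxygen, and C4 bears a terminal methylene group, C5, through the new double bond. On geometries from B3LYP-D3(BJ)/def2-SVP throughout: electronic energies in the gas phase, with barriers from the minimum at the reactant end of the path. 63.4 kcal/mol at B3LYP-D3(BJ)/def2-SVP, 66.5 kcal/mol at ωB97M-V/def2-TZVP: this step's barrier moves by +3.1 kcal/mol between the two. The 343 steps of its class computed alike show +3.6 kcal/mol in the median for that change, eight of ten between +0.9 kcal/mol and +6.6 kcal/mol: this step lies inside that span. Take the barrier at B3LYP-D3(BJ)/def2-SVP of a next step computed alike and add the median of its class; the barrier at ωB97M-V/def2-TZVP should lie within 3.0 kcal/mol of that: of the steps counted, eight of ten or more bear that out. Taken as it is, this step's barrier at B3LYP-D3(BJ)/def2-SVP misses the one at ωB97M-V/def2-TZVP by 3.1 kcal/mol; with the median added the sum reads 67.0 kcal/mol and misses by 0.5 kcal/mol: within the allowance. The 343 steps counted include this step.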